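The forecaster saw only the structures, the bonds that change, the level, the medium and what was asked, with no number of the calculation in front of it. The step as drawn is `N#C[S-:3].CS(=O)(=O)[N:7]1C[CH2:5]1>>CS(=O)(=O)[N-:7]C[CH2:5][S:3]C#N`.

The step drawn here, read from left to right, is a ring opening of an aziridine by an anionic nucleophile.

Partner A is `N#C[S-:3]`, which bears S3, and partner B is `CS(=O)(=O)[N:7]1C[CH2:5]1`, which bears C5 and N7.

Partner A carries its negative charge on S3. Partner B contains a three-membered ring of one nitrogen and two carbons. A sulfonyl group with a methyl on it stands on N7, and C5 is a ring carbon bearing two hydrogens. S3-C5 forms and C5-N7 breaks, which leaves the negative charge on N7 in the product.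

What should such a step cost? The forecaster reasoned that the sulfonyl group would make N7 a good leaving group. It thought that partner A would be a moderately weak nucleophile, with its charge spread over the anion. It expected the surrounding medium to hold the separated anion well, which should raise the barrier somewhat. The forecaster judged the barrier by weighing that easy departure against that unaggressive attacker.

What should the saddle point look like? The forecaster pictured C5-N7 stretched past its normal length, while S3 would still stand some way off its final distance from C5. It concluded that the transition state would be central.

First the ring bond. The optimised structures have C5-N7 measuring 1.48 Å at the reactant end of the path and C5-N7 measuring 1.97 Å at the transition state. The forecast of 2.02 Å for C5-N7 was 0.05 Å too long, which counts as a hit.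

Next the incoming sulfur. The path ends on S3-C5 measuring 1.87 Å at the product end of the path, and its saddle point shows S3-C5 measuring 2.48 Å at the transition state. The forecast of 2.55 Å for S3-C5 was 0.07 Å too long, which counts as a hit.

How far has each bond come in electronic terms? Charges are IAO charges and bond orders are Wiberg bond orders in the IAO basis, at B3LYP-D3(BJ)/ma-def2-SVP (with p functions on hydrogen). The saddle point carries an S3-C5 bond order of 0.35 at the transition state and a C5-N7 bond order of 0.47. S3-C5 stands at 37% of its change in bond order, and C5-N7 stands at 53% of its change in bond order. On average the two forming and breaking bonds stand at 45% of their change in bond order, with a synchronicity of 0.82 at the transition state. Along the path the bonds change in one stage. The blind forecast that the transition state would be central holds: the saddle point is central.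

Where does the charge sit on the way? On the attacking atom the calculation places -0.44 e on S3 at the reactant end of the path and -0.22 e on S3 at the transition state. The ring nitrogen has -0.52 e on N7 at the reactant end of the path and -0.74 e on N7 at the transition state. The attacked carbon has -0.16 e on C5 at the reactant end of the path and -0.13 e on C5 at the transition state. Partner A has given up 0.30 e of charge at the transition state, and partner B has taken up 0.30 e of charge at the transition state.

How do the frontier orbitals of the two partners line up? The gap from the HOMO of partner A to the LUMO of partner B at B3LYP-D3(BJ)/ma-def2-SVP (with p functions on hydrogen), 6.2 eV, is smaller than the gap from the HOMO of partner B to the LUMO of partner A at B3LYP-D3(BJ)/ma-def2-SVP (with p functions on hydrogen), 8.1 eV.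

Now the energies. The level is ωB97M-V/def2-TZVP//B3LYP-D3(BJ)/ma-def2-SVP (with p functions on hydrogen) in a conductor-like polarizable continuum model of methanol and the energies are given in electronic energy, unless something else is named; a barrier is counted from the separated molecules; the geometries were optimised in that medium too. Between the two sides of the step, the calculation arrives at a reaction energy of -1.1 kcal/mol in electronic energy between the separate, relaxed molecules of the two sides at ωB97M-V/def2-TZVP//B3LYP-D3(BJ)/ma-def2-SVP (with p functions on hydrogen) in a conductor-like polarizable continuum model of methanol.

Reaching the saddle point has its price, and the electronic distortion energy of partner B at B3LYP-D3(BJ)/ma-def2-SVP (with p functions on hydrogen) in a conductor-like polarizable continuum model of methanol, 28.1 kcal/mol, is larger than that of partner A, 0.0 kcal/mol. Set against it stands an electronic interaction energy of -9.9 kcal/mol between the two distorted partners at the transition state at B3LYP-D3(BJ)/ma-def2-SVP (with p functions on hydrogen) in a conductor-like polarizable continuum model of methanol.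

How high is the climb? A first figure is an 18.3 kcal/mol barrier in electronic energy above the separated molecules at B3LYP-D3(BJ)/ma-def2-SVP (with p functions on hydrogen) in a conductor-like polarizable continuum model of methanol. The final figure is a 21.7 kcal/mol barrier in electronic energy above the separated molecules at ωB97M-V/def2-TZVP//B3LYP-D3(BJ)/ma-def2-SVP (with p functions on hydrogen) in a conductor-like polarizable continuum model of methanol. The blind forecast of 17.0 kcal/mol for the barrier in electronic energy above the separated molecules at ωB97M-V/def2-TZVP//B3LYP-D3(BJ)/ma-def2-SVP (with p functions on hydrogen) in a conductor-like polarizable continuum model of methanol was 4.7 kcal/mol too low.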